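`[CH:7]#[N+:1][NH-:3].COC(=O)[CH:5]=[C:9](C)C`

The bonds to be made and broken between the labelled atoms C7, N1, N3, C5 and C9 can be read from the reaction as drawn: `[CH:7]#[N+:1][NH-:3].COC(=O)[CH:5]=[C:9](C)C>>COC(=O)[C@@H:5]1[NH:3][N:1]=[CH:7][C:9]1(C)C`. The step drawn here, read from left to right, is a 1,3-dipolar cycloaddition of a nitrile imine to an alkene. The nitrile imine `[CH:7]#[N+:1][NH-:3]` is an open chain of three atoms: C7, bearing one hydrogen, is triple-bonded to N1, which carries a formal positive charge, and N1 is singly bonded to N3, which bears one hydrogen and a formal negative charge. The alkene `COC(=O)[CH:5]=[C:9](C)C` has its double bond between C5 and C9; C5 bears one hydrogen and a methyl ester group, and C9 bears two methyl groups. The product `COC(=O)[C@@H:5]1[NH:3][N:1]=[CH:7][C:9]1(C)C` is a neutral ring of five atoms, C5, N3, N1, C7 and C9, in which the two nitrogen atoms are adjacent. Two bonds are new on the product side: C7-C9 forms and N3-C5 forms. C7-N1, a triple bond in the reactant, is a double bond in the product, and C9-C5 drops to a single bond. The formal charges on N1 and N3 are gone. C5 is drawn as a stereocentre of defined configuration. The two levels differ in how the energy is computed, not in the structures: the geometries are those of B3LYP-D3(BJ)/def2-SVP; reaction energies are differences between the separate, relaxed molecules of the two sides; all energies are electronic energies in the gas phase. From B3LYP-D3(BJ)/def2-SVP to B3LYP-D3(BJ)/def2-TZVP this step's reaction energy goes from -57.1 kcal/mol to -51.0 kcal/mol: a shift of +6.1 kcal/mol. In this class, with 323 steps counted, the shift has a median of +6.8 kcal/mol, eight of ten from +5.8 kcal/mol to +9.1 kcal/mol; among those counted, this step lies inside that span. As to a further step of the class, the class's rule gives that step's reaction energy at B3LYP-D3(BJ)/def2-TZVP as the one at B3LYP-D3(BJ)/def2-SVP plus 6.8 kcal/mol, give or take 2.3 kcal/mol (how far that span reaches from its median); such a margin covers the move from one level to the other and says nothing of the error left at the second. On this step: -57.1 kcal/mol plus 6.8 kcal/mol gives -50.3 kcal/mol, where B3LYP-D3(BJ)/def2-TZVP gives -51.0 kcal/mol, a gap of 0.7 kcal/mol, inside the margin. B3LYP-D3(BJ)/def2-TZVP puts this step's reaction energy too high: on the same geometries ωB97M-V/def2-TZVP gives -64.0 kcal/mol.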